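The structures as drawn, `COC(=O)[C:5]1=[C:2](c2ccncc2)[C@H:1]2O[C@@H:6]1[CH:9]=[CH:4]2>>COC(=O)[C:5]#[C:2]c1ccncc1.o1[cH:1][cH:4][cH:9][cH:6]1`, put an ester group on C5 and a pyridine ring on C2. C5 and C2 share a double bond. C1 and C6 each carry a hydrogen and the bridging oxygen, and a second double bond joins C4 to C9. What must change? C1-C2 and C6-C5 break, and C5-C2 ends as a triple bond. C1-C4 and C9-C6 rise to double bonds, C4-C9 drops to a single bond, and the ring of oxygen, C1, C4, C9 and C6 is left as furan.

As drawn, from left to right, this step is a retro-Diels-Alder loss of an alkyne from a 7-oxanorbornadiene to a furan.

What could be said of this before any number? The forecaster reasoned that two strong carbon-carbon single bonds would be traded for one extra pi bond and a furan ring. The forecaster judged that furan would repay the trade only in part. It expected conjugation of the alkyne with the ester group and the pyridine ring to help the products. Loss of the cramped cage should help as well. The forecaster concluded that the fragmentation should be uphill in electronic energy. The forecaster argued that the electron-poor alkyne unit and the forming furan would ease the barrier against an all-carbon analog. It expected the cramped cage to ease it too.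

What has to be fixed before a height means anything? A convention comes first: unless something else is named, an energy here is an electronic energy at ωB97M-V/def2-TZVP on geometries from B3LYP-D3(BJ)/def2-SVP in the gas phase, and a barrier is counted from the reactant at its lowest located minimum. On that footing the saddle point stands at a barrier of 41.5 kcal/mol in electronic energy above the reactant at its lowest located minimum at ωB97M-V/def2-TZVP//B3LYP-D3(BJ)/def2-SVP in the gas phase. The blind forecast of 29.0 kcal/mol for the barrier in electronic energy above the reactant at its lowest located minimum at ωB97M-V/def2-TZVP//B3LYP-D3(BJ)/def2-SVP in the gas phase came out 12.5 kcal/mol too low.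

Do the vibrations change the answer? With zero-point energy the climb comes to a barrier of 39.1 kcal/mol in electronic energy with zero-point energy above the reactant at its lowest located minimum at ωB97M-V/def2-TZVP//B3LYP-D3(BJ)/def2-SVP in the gas phase. Enthalpy is the next kind to test, and it gives a barrier of 39.7 kcal/mol in enthalpy above the reactant at its lowest located minimum at ωB97M-V/def2-TZVP//B3LYP-D3(BJ)/def2-SVP in the gas phase. Free energy brings a barrier of 37.7 kcal/mol in free energy (harmonic, 1 atm) above the reactant at its lowest located minimum at ωB97M-V/def2-TZVP//B3LYP-D3(BJ)/def2-SVP in the gas phase. The low modes need checking too, and the next figure is a barrier of 38.3 kcal/mol in free energy (low modes after Grimme, 1 atm) above the reactant at its lowest located minimum at ωB97M-V/def2-TZVP//B3LYP-D3(BJ)/def2-SVP in the gas phase.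

The standard state of a free energy for dissolved molecules is the reference concentration to which every species is referred, in place of the reference pressure of a gas. At that reference the calculation has a barrier of 37.7 kcal/mol in free energy (harmonic, 1 M) above the reactant at its lowest located minimum at ωB97M-V/def2-TZVP//B3LYP-D3(BJ)/def2-SVP in the gas phase. The low modes there come to a barrier of 38.3 kcal/mol in free energy (low modes after Grimme, 1 M) above the reactant at its lowest located minimum at ωB97M-V/def2-TZVP//B3LYP-D3(BJ)/def2-SVP in the gas phase.

From where is all this counted? Every figure so far starts at the reactant's lowest minimum. The path has a starting point of its own, and there the count gives a barrier of 41.6 kcal/mol in electronic energy above the minimum at the reactant end of the path at ωB97M-V/def2-TZVP//B3LYP-D3(BJ)/def2-SVP in the gas phase.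

Where does the step lead? The path closes with a reaction energy of 15.3 kcal/mol in electronic energy between the minima at the two ends of the path at ωB97M-V/def2-TZVP//B3LYP-D3(BJ)/def2-SVP in the gas phase. It also shows a reaction energy of 12.3 kcal/mol in electronic energy between the minima at the two ends of the path at B3LYP-D3(BJ)/def2-SVP in the gas phase. The products stand at a reaction energy of 20.1 kcal/mol in electronic energy between the separate, relaxed molecules of the two sides at ωB97M-V/def2-TZVP//B3LYP-D3(BJ)/def2-SVP in the gas phase. The blind forecast of 13.0 kcal/mol for the reaction energy in electronic energy between the separate, relaxed molecules of the two sides at ωB97M-V/def2-TZVP//B3LYP-D3(BJ)/def2-SVP in the gas phase came out 7.1 kcal/mol too low.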